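A: One look at the allyl group in this step: `c1(c(=O)[nH]c2scc(-c3ccc(C[CH:8]=[CH2:6])cc3)c2c1O)C#N.[N+:2]([O-:5])#[C:7]C1CCCCC1>>c1(O)c(c(=O)[nH]c2c1c(cs2)-c1ccc(cc1)C[C@@H:8]1[O:5][N:2]=[C:7]([CH2:6]1)C1CCCCC1)C#N`. The forecaster reasoned that a methylene group kept that double bond apart from the aryl ring, so the distant core should have little electronic influence.

B: What did it have in hand?

A: The forecaster had the structures, the bonds that change, the method and what was asked, but no number.

B: What kind of step is this?

A: Read left to right, the step is a cycloaddition of a nitrile oxide to a terminal alkene.

B: Which atoms react?

A: In the reactants C6 is the terminal alkene carbon, and C8 carries the methylene link to the aryl ring. C7 carries the cyclohexyl group. In the product C6-C7 and C8-O5 are new bonds, and the ring holds C6, C7, N2, O5 and C8.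

B: What did that suggest for the barrier?

A: The forecaster expected the alkene to behave as an ordinary unactivated olefin. It reasoned that the cyclohexyl group would be mildly donating and add little. The forecaster argued that the linear dipole should bend at C7 and N2, and that this bending would be the main cost. It reasoned that counting from the bound pair would add the association energy. It expected that association to be somewhat larger with a large polarisable substrate.

B: And the two new bonds?

A: The forecaster expected both to be long at the saddle point. It reasoned that C6 was unhindered and that C6-C7 should be the shorter contact. It thought oxygen's contracted orbitals and the alkyl substituent at C8 would favour a longer C8-O5 contact.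

B: Which calculation supplies the numbers?

A: The neural network potential OrbMol v2 yielded the coordinates and energies. The potential approximates ωB97M-V with def2-TZVPD. Energies and geometries both include a correction from a small network trained on like steps at the potential's target DFT level. Energies are gas-phase electronic energy, measured from the complex of the two partners.

B: How high is the step?

A: This step has a 17.0 kcal/mol barrier. The blind guess of 15.0 kcal/mol for the barrier ended up 2.0 kcal/mol too low. The start is one located arrangement of the partners, in one conformer, which need not be the lowest.

B: And across the whole step?

A: The calculation reports a -43.0 kcal/mol reaction energy, between the minima at either end.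

B: How far have the bonds changed at the transition state?

A: GFN2-xTB gave charges and Wiberg bond orders. The two new bonds show a C6-C7 bond order of 0.28 in the transition state and a C8-O5 bond order of 0.20. Within the partners the saddle point has a C6-C8 bond order of 1.68, a C7-N2 bond order of 2.11 and an N2-O5 bond order of 1.34.

B: What are the lengths in the product?

A: The optimised product has C6-C7 of length 1.51 Å at the end of the path and C8-O5 measuring 1.44 Å at the path's end.

B: And at the saddle point, the carbon-carbon bond?

A: That structure has C6-C7 measuring 2.16 Å in the transition structure. The forecast of 2.22 Å for C6-C7 came out 0.06 Å too long.

B: And the carbon-oxygen bond?

A: Here the computed geometry has C8-O5 measuring 2.26 Å in the transition state. The guess of 2.40 Å for C8-O5 was 0.14 Å too long.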